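On the left of `N#Cc1cccc([C@H:4]2[CH2:6][C@@H:10]3[CH:3]=[CH:8][C@H:5]2[CH:2]=[CH:1]3)c1>>N#Cc1cccc([CH:4]=[CH2:6])c1.[cH:10]1[cH:3][cH:8][cH:5][cH:2][cH:1]1`, C4 carries a cyanophenyl ring and one hydrogen, while its neighbour C6 is a bare methylene. The cyano group sits meta to C4 on that ring. C4 is bonded to the bridgehead C5, and C6 is bonded to the bridgehead C10. C5 also holds C8 and C2, and C10 also holds C3 and C1. The drawn double bonds are C3-C8 and C2-C1. The bonds C5-C4 and C10-C6 break, the six carbons C1, C2, C3, C5, C8 and C10 end up as the benzene ring, and C4 and C6 end up as the vinyl group. The step drawn here, read from left to right, is a retro-Diels-Alder loss of an alkene from a bicyclooctadiene to an arene.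

From the structures one would expect a single transition state with both bonds still partly intact and no intermediate on the way. The forecaster reasoned that the aryl ring on C4 would delocalize whatever develops there as C5-C4 stretches, while C6 would have no such help. C5-C4 should therefore run ahead of C10-C6, which should catch up on the far side. The forecaster argued that the gain of a benzene ring would pull the transition state forward and that stretching two bonds would hold it back, which would leave it central. The forecaster expected the aryl group on C4 to lower the barrier of the unsubstituted parent by stabilizing the uneven transition state.

Now to the calculation. Unless something else is named, an energy here is an electronic energy at B3LYP-D3(BJ)/def2-SVP in the gas phase and a barrier is counted from the minimum at the reactant end of the path. Bond orders are Wiberg bond orders in the IAO basis.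

How do C10-C6 and C5-C4 stand on the climb? At 3% of the stretch of the path in which the bonds change, the electronic energy at B3LYP-D3(BJ)/def2-SVP in the gas phase is 5.9 kcal/mol above the minimum at the reactant end of the path, with C10-C6 at 1.60 Å (bond order 0.93), C5-C4 at 1.78 Å (0.83).

Where does the transition state lie? The transition state is reached at 45% of the stretch of the path in which the bonds change. The blind forecast that the transition state would be central holds: early or late is judged here by the bond orders: on average the two breaking bonds have come 50% of their way at the transition state (early under 40%, late over 60%), which makes it central; the place on the way, in per cent of the stretch, is a second measure.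

Do C5-C4 and C10-C6 change together or one after the other? C5-C4 reaches half of its change at 38% of the stretch of the path in which the bonds change, and C10-C6 reaches half of its change at 51% of that stretch. C5-C4 is further along than C10-C6 at the transition state. Concerning the sequence, the blind forecast that C5-C4 would change before C10-C6 along the path has the numbers leaning in its favour: they put C5-C4 ahead, though not by enough on every measure for a firm call.

How high is the climb? The calculation gives a barrier that comes to 31.6 kcal/mol above the minimum at the reactant end of the path, in electronic energy at ωB97M-V/def2-TZVP//B3LYP-D3(BJ)/def2-SVP in the gas phase. The optimised path has a barrier that comes to 23.3 kcal/mol above the minimum at the reactant end of the path, in electronic energy at B3LYP-D3(BJ)/def2-SVP in the gas phase. The blind forecast of 37.0 kcal/mol for the barrier in electronic energy above the minimum at the reactant end of the path at B3LYP-D3(BJ)/def2-SVP in the gas phase turned out 13.7 kcal/mol too high.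

How many stages does the path have? The blind forecast that the path would run in one stage holds: the path runs in one stage.

And past the transition state, where do C10-C6 and C5-C4 stand? At 98% of the stretch of the path in which the bonds change, the electronic energy at B3LYP-D3(BJ)/def2-SVP in the gas phase is 0.1 kcal/mol above the minimum at the reactant end of the path, with C10-C6 at 2.54 Å (bond order 0.06), C5-C4 at 2.72 Å (0.04).

The path goes on beyond the point at 98% of that stretch: the energy there is still 15.7 kcal/mol above the minimum at the product end of the path. The step has a -15.6 kcal/mol reaction energy between the minima at the two ends of the path, in electronic energy at B3LYP-D3(BJ)/def2-SVP in the gas phase. This step's reaction energy is better taken from ωB97M-V/def2-TZVP, which on the same geometries gives -8.6 kcal/mol.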